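`CCOC(=O)/[CH:1]=[CH:3]/[O:5][CH2:4][C:9]#[CH:8]>>CCOC(=O)[C@H:1]([CH:8]=[C:9]=[CH2:4])[CH:3]=[O:5]`

`CC(C)(C)O/[CH:1]=[CH:3]/[O:5][CH2:4][C:9]#[CH:8]>>CC(C)(C)O[C@H:1]([CH:8]=[C:9]=[CH2:4])[CH:3]=[O:5]`

Taken from left to right as drawn, the one reaction is a propargyl Claisen-type [3,3]-sigmatropic rearrangement to an allene and so is the other.

The single change between the two structures sits on C1: an ethoxycarbonyl group in the ethoxycarbonyl member, a tert-butoxy group in the tert-butoxy member. The ethoxycarbonyl group is joined to C1 through its carbonyl carbon, the tert-butoxy group through its oxygen. On the left-hand side, each member is an open-chain ether with an alkyne at one end: O5 links C3, which is double-bonded to C1, to the methylene carbon C4, and C4 carries the alkyne carbons C9 and C8, with C8 at the terminal end. On the right-hand side, each member is an open-chain aldehyde carrying an allene: O5 is the aldehyde oxygen on C3, and C8, C9 and C4 make up the allene, with C4 as its methylene end. C1-C8 is a new bond, and O5-C4 breaks. C3-O5 rises to a double bond, as does C4-C9. C1-C3 drops to a single bond, and C9-C8 drops to a double bond. The changed group stands directly on an atom whose bonds change on both sides: on the left-hand side on C1 of the double bond to C3, on the right-hand side on C1, which holds the new bond to C8 and is next to the aldehyde carbon C3.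

Either member's reaction energy is a difference between the reactant and the product, each at its lowest located minimum: right-hand side less left-hand side; the structures of reactants and products were optimised once, at B3LYP-D3(BJ)/def2-SVP, and their harmonic frequencies come from that level too; reaction energies are ranked with their signs, the more negative being the lower, and not ranked at 1.0 kcal/mol or less apart; only the kind of energy changes; level and medium stay B3LYP-D3(BJ)/def2-SVP and the gas phase; each free energy is that of ideal gases at 1 atm and 298.15 K.

The reaction energies in electronic energy are -15.9 kcal/mol (the ethoxycarbonyl member) and -24.0 kcal/mol (the tert-butoxy member); the difference comes to 8.1 kcal/mol, and the lower value belongs to the tert-butoxy member.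

In free energy the reaction energy of the ethoxycarbonyl member is -18.2 kcal/mol and that of the tert-butoxy member -24.1 kcal/mol; the difference comes to 5.9 kcal/mol, and the lower value belongs to the tert-butoxy member.

The difference, the tert-butoxy member's reaction energy less the ethoxycarbonyl member's, is itself a reaction energy: that of a formal exchange, the tert-butoxy member's reaction run forwards and the ethoxycarbonyl member's run backwards.

From electronic energy to free energy, -2.3 kcal/mol is the shift of the ethoxycarbonyl member's reaction energy and -0.1 kcal/mol that of the tert-butoxy member's; with its sign, the difference is -8.1 kcal/mol before and -5.9 kcal/mol after the change, 2.2 kcal/mol apart.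

For 79 pairs from 54 reactions of the class, one reaction energy shifts by 1.2 kcal/mol and a pair's difference by 0.9 kcal/mol (median sizes); in eight pairs out of ten the difference changes by 1.5 kcal/mol at most; a lower member is named in electronic energy in 69 pairs; in free energy that member stays lower in 67, gives way in none, and the call is too close in 2; this pair is part of that count.

For a pair of the class that was not counted, take the difference as it stands in electronic energy and use that value in free energy: eight pairs out of ten stay within 1.5 kcal/mol; the lower member stays the lower in 67 of 69 pairs that can be ranked; single reaction energies are shifted more, but less than twice as much: 1.2 kcal/mol against 0.9 kcal/mol in the median; what is measured is the change of the kind of energy, not the error of the harmonic treatment.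

This pair: a change of 2.2 kcal/mol in the difference, outside the 1.5 kcal/mol that covers eight pairs in ten; the tert-butoxy member stays the lower member, in electronic energy and in free energy.

How often such an estimate holds was counted on some computed cases of the class; for further cases it may hold less often.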